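Look at the reactant, `C[C:2](=O)[N:7](N)[C:8](C)=[C:1]=N`, and ask what sits around the reacting atoms. N7 carries three things: an amino group, the acetyl group through its carbonyl carbon C2, and the carbon C8. C8 bears a methyl group and is drawn with a double bond to C1. C1 in turn is drawn with a second double bond, to a terminal nitrogen that holds one hydrogen. So C1 is a cumulated carbon with only two neighbours.

Now put the product beside it: `[H]/N=[C:1]([C:2](C)=O)/[C:8](C)=[N:7]/N`. What has changed? The acetyl group sits on C1. So C2-N7 breaks and C1-C2 forms. Between these two, C1-C8 drops to a single bond and C8-N7 rises to a double bond. Count the atoms involved: C2, N7, C8 and C1. The reacting atoms form a ring of four at the transition state.

What would you say about that transition state from the drawings alone? A forecaster who saw only the structures reasoned that the lone pair on N7 should prepare C1 to accept the acyl carbon. It thought that the carbonyl carbon could take up incoming electron density while its bond to N7 loosened. It also expected the amino group to make N7 a good leaving partner. The forecaster argued that a strong new carbon-carbon bond in a conjugated product should help the barrier, while it thought that the small ring and the partly broken amide bond would cost something. It pictured C2-N7 as stretched and as having given up much of its bond order, and it pictured C1-C2 as long and only beginning to form. So it expected the cleavage to be the further advanced of the two.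

How long are the two bonds at the saddle point? The calculation gives lengths of 1.57 Å for C2-N7 and 2.24 Å for C1-C2 at the transition state. On the breaking bond: the forecast of 1.85 Å for C2-N7 came out 0.28 Å too long. On the forming bond: the forecast of 2.05 Å for C1-C2 came out 0.19 Å too short.

Lengths are one thing; how far has each bond come? A word on the terms: bond orders are Wiberg bond orders in the IAO basis and charges are IAO charges, at B3LYP-D3(BJ)/def2-SVP on the data set's geometries. The calculation gives a C2-N7 bond order of 0.77 at the transition state and a C1-C2 bond order of 0.28. On the share of each: C2-N7 has made 33% of its change in bond order, and C1-C2 has made 28% of its change in bond order. On the two changing bonds: the blind forecast that C2-N7 would be further along than C1-C2 at the transition state does not hold: at the transition state, C2-N7 and C1-C2 are about equally far along. And the two bonds that only shift their order? For them the calculation gives a C1-C8 bond order of 1.27 at the transition state and a C8-N7 bond order of 1.43. Which side does this picture look like? On average, the two forming and breaking bonds have made 30% of their change in bond order on average, and the saddle point is early.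

Now you can ask about energy. The convention: what follows is electronic energy at B3LYP-D3/TZVP in the gas phase wherever nothing else is named, with each barrier counted from the reactant as the data set optimised it on its own. The RGD1 data set gives the energies, at B3LYP-D3/TZVP; ours, on the set's geometries, are the bond orders and charges, at B3LYP-D3(BJ)/def2-SVP; the set assigned the saddle point to this reaction with a trained classifier, and it reports no path followed from it at a DFT level. The data set lists this step in the opposite direction: the side told here as the reactant is the one that it lists as the product, and the barrier told here is counted from the data set's own energies of the saddle point and of that side.

How high is the climb? The calculation gives a barrier of 51.2 kcal/mol in electronic energy at B3LYP-D3/TZVP in the gas phase (above the reactant as the data set optimised it on its own). On that barrier: the blind forecast of 26.0 kcal/mol for the barrier in electronic energy at B3LYP-D3/TZVP in the gas phase (above the reactant as the data set optimised it on its own) came out 25.2 kcal/mol too low.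

How do the two sides compare? The calculation gives a reaction energy in electronic energy at B3LYP-D3/TZVP in the gas phase (between the molecules of the two sides, each as the data set optimised it on its own) that comes to -8.0 kcal/mol. And the way back? For that direction the calculation gives a reverse barrier of 59.2 kcal/mol in electronic energy at B3LYP-D3/TZVP in the gas phase (above the product as the data set optimised it on its own).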